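`FC(F)(F)[C:4](=[N+:5]=[N-:7])/[CH:1]=[N:3]/C1CCC1`

No bond has to be broken outright and one has to be made, N3-N7, in `FC(F)(F)[C:4](=[N+:5]=[N-:7])/[CH:1]=[N:3]/C1CCC1>>FC(F)(F)[c:4]1[n:5][n:7][n:3](C2CCC2)[cH:1]1`. The step drawn here, read from left to right, is a ring closure of an alpha-diazoimine to a 1,2,3-triazole.

That claim deserves a check, atom by atom. In `FC(F)(F)[C:4](=[N+:5]=[N-:7])/[CH:1]=[N:3]/C1CCC1`, C4 carries the trifluoromethyl group and is bonded to N5, and N5 is bonded to N7, the terminal nitrogen of the diazo group. C4 is also bonded to C1, which carries the one hydrogen of the chain. C1 has a double bond to N3, the imine nitrogen, and N3 holds the cyclobutyl ring. N3 and N7 have no bond between them in the reactant: they stand at the two ends of a chain of five atoms, N7, N5, C4, C1, N3.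

Now the other side, read the same way. The product `FC(F)(F)c1cn(C2CCC2)nn1` holds a five-membered ring. In `FC(F)(F)[c:4]1[n:5][n:7][n:3](C2CCC2)[cH:1]1`, N7 is bonded to N5 and to N3, the cyclobutyl ring is still on N3, and the trifluoromethyl group is still on C4. The drawing also asks for more than the new bond: C1-C4 rises to a double bond, and N3-C1 and C4-N5 each drop to a single bond.

No figure deserves trust until its terms are plain: here the level is B3LYP-D3(BJ)/def2-SVP in the gas phase, energies are told in electronic energy and a barrier is measured from the minimum at the reactant end of the path, save where something else is named. Likewise, bond orders are Wiberg bond orders in the IAO basis. The path runs in one stage.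

Where does the transition state lie? The transition state is reached at 27% of the stretch of the path in which the bonds change. And how close have N7 and N3 come there? At 27% of the stretch of the path in which the bonds change, the electronic energy at B3LYP-D3(BJ)/def2-SVP in the gas phase is 5.8 kcal/mol above the minimum at the reactant end of the path, with N3-N7 at 2.35 Å (bond order 0.28).

How high is the barrier? The calculation gives a barrier that comes to 5.8 kcal/mol above the minimum at the reactant end of the path, in electronic energy at B3LYP-D3(BJ)/def2-SVP in the gas phase. Re-evaluated, the path has a barrier that comes to 8.1 kcal/mol above the minimum at the reactant end of the path, in electronic energy at ωB97M-V/def2-TZVP//B3LYP-D3(BJ)/def2-SVP in the gas phase.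

How far has the bond change come at that point? Judged by how far the bond change has come at the transition state, 18% (under 40% early, over 60% late), the transition state is early; the per cent of the stretch says where it lies on the way, which is another measure.

Where does N3-N7 stand in its own change? N3-N7 reaches half of its change at 64% of the stretch of the path in which the bonds change.

Is N3-N7 a real bond yet, at a point further along the path? At 75% of the stretch of the path in which the bonds change, the electronic energy at B3LYP-D3(BJ)/def2-SVP in the gas phase is 1.6 kcal/mol below the minimum at the reactant end of the path, with N3-N7 at 1.75 Å (bond order 0.82).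

Yet the point at 75% of that stretch is not the path's end: its energy stands 22.7 kcal/mol above the minimum at the product end of the path. The step as a whole has a reaction energy that comes to -24.3 kcal/mol between the minima at the two ends of the path, in electronic energy at B3LYP-D3(BJ)/def2-SVP in the gas phase.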